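How high is the barrier of this step, when one saddle point seems to come with so many different numbers?

Start with the structures as drawn: `C[C:9]([CH:4]=[CH2:2])=[CH2:7].C/[N:1]=[CH:8]/C1OCCO1>>C[C:9]1=[CH:4][CH2:2][C@H:8](C2OCCO2)[N:1](C)[CH2:7]1`. C8 carries a dioxolane ring and N1 carries a methyl group. In the other molecule a methyl group sits on C9, the neighbour of both C4 and C7. C2-C8 and C7-N1 form, C4-C9 rises to a double bond, and C2-C4, C9-C7 and C8-N1 each drops to a single bond. The product ring has six atoms. At the transition state the reacting atoms form a ring of six atoms, and this transition state is endo.

The step drawn here, read from left to right, is a hetero-Diels-Alder reaction of a diene with a heterodienophile.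

The forecaster reasoned that the acetal oxygens would pull on the carbon-nitrogen double bond by induction alone. It thought that this bond would stay a weak partner for an ordinary diene, with only a methyl group on nitrogen. The forecaster expected the climb of an unassisted thermal reaction of a neutral partner. It also expected the step to release energy, since two sigma bonds would replace two pi bonds as a ring formed. It reasoned that the release would be less than in an all-carbon case, since the new carbon-nitrogen sigma bond would be weaker and the lost pi bond would be strong.

Now fix the terms: unless something else is named, an energy here is an electronic energy at ωB97M-V/def2-TZVP on geometries from B3LYP-D3(BJ)/def2-SVP in the gas phase and a barrier is counted from the separated molecules. The calculation gives a barrier of 26.1 kcal/mol at ωB97M-V/def2-TZVP//B3LYP-D3(BJ)/def2-SVP in the gas phase, in electronic energy, above the separated molecules. The blind forecast of 28.0 kcal/mol for the barrier in electronic energy above the separated molecules at ωB97M-V/def2-TZVP//B3LYP-D3(BJ)/def2-SVP in the gas phase turned out 1.9 kcal/mol too high, which counts as a hit.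

Keep that same saddle point and vary the kind of energy. Zero-point energy comes in first, with a barrier of 28.1 kcal/mol at ωB97M-V/def2-TZVP//B3LYP-D3(BJ)/def2-SVP in the gas phase, in electronic energy with zero-point energy, above the separated molecules. Enthalpy is next, with a barrier of 27.2 kcal/mol at ωB97M-V/def2-TZVP//B3LYP-D3(BJ)/def2-SVP in the gas phase, in enthalpy, above the separated molecules. Free energy then brings a barrier of 42.3 kcal/mol at ωB97M-V/def2-TZVP//B3LYP-D3(BJ)/def2-SVP in the gas phase, in free energy (harmonic, 1 atm), above the separated molecules. A different handling of the low modes brings a barrier of 42.4 kcal/mol at ωB97M-V/def2-TZVP//B3LYP-D3(BJ)/def2-SVP in the gas phase, in free energy (low modes after Grimme, 1 atm), above the separated molecules.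

The standard state of a free energy names the pressure or concentration that every species is taken to have, and for dissolved species that is a fixed molar concentration instead of a fixed gas pressure. On the molar standard state the harmonic treatment yields a barrier of 40.4 kcal/mol at ωB97M-V/def2-TZVP//B3LYP-D3(BJ)/def2-SVP in the gas phase, in free energy (harmonic, 1 M), above the separated molecules. The low-mode treatment on that state yields a barrier of 40.5 kcal/mol at ωB97M-V/def2-TZVP//B3LYP-D3(BJ)/def2-SVP in the gas phase, in free energy (low modes after Grimme, 1 M), above the separated molecules.

Next comes the level of theory, on unchanged geometries. Keeping the structures of the saddle point and of the minima on both sides as B3LYP-D3(BJ)/def2-SVP gave them, the barrier in electronic energy above the separated molecules in the gas phase is 18.1 kcal/mol at B3LYP-D3(BJ)/def2-SVP, 31.0 kcal/mol at B3LYP/6-31G(d), 18.3 kcal/mol at B3LYP-D3(BJ)/6-31G(d), 23.0 kcal/mol at M06-2X/6-311+G(d,p) and 26.1 kcal/mol at ωB97M-V/def2-TZVP. Take these one comparison at a time. Set against B3LYP-D3(BJ)/def2-SVP, B3LYP/6-31G(d)//B3LYP-D3(BJ)/def2-SVP raises the barrier, counted from the separated molecules, by 12.9 kcal/mol; both barriers are in electronic energy in the gas phase. A second comparison: set against B3LYP-D3(BJ)/def2-SVP, B3LYP-D3(BJ)/6-31G(d)//B3LYP-D3(BJ)/def2-SVP moves the barrier, counted from the separated molecules, by 0.2 kcal/mol: the two values count as about the same; both barriers are in electronic energy in the gas phase. The third: set against B3LYP-D3(BJ)/def2-SVP, M06-2X/6-311+G(d,p)//B3LYP-D3(BJ)/def2-SVP raises the barrier, counted from the separated molecules, by 4.9 kcal/mol; both barriers are in electronic energy in the gas phase.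

That leaves the question of where the step leads. The path ends with a -31.4 kcal/mol reaction energy at ωB97M-V/def2-TZVP//B3LYP-D3(BJ)/def2-SVP in the gas phase, in electronic energy, between the minima at the two ends of the path. The geometry's own level gives a -31.4 kcal/mol reaction energy at B3LYP-D3(BJ)/def2-SVP in the gas phase, in electronic energy, between the minima at the two ends of the path. The separate molecules give a -35.1 kcal/mol reaction energy at ωB97M-V/def2-TZVP//B3LYP-D3(BJ)/def2-SVP in the gas phase, in electronic energy, between the separate, relaxed molecules of the two sides. The blind forecast of -20.0 kcal/mol for the reaction energy in electronic energy between the separate, relaxed molecules of the two sides at ωB97M-V/def2-TZVP//B3LYP-D3(BJ)/def2-SVP in the gas phase turned out 15.1 kcal/mol too high.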